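`c12ccccc1[cH:1][c:7]([nH]2)[C:6](=[O:5])[NH:4][c:2]1c(n(c2c(c1OS(=O)(c1ccc(cc1)C)=O)cccc2)C)=O`

The bond C6-N4 is the part that moves, and it links an amide carbonyl to a quinolinone ring in this molecule: `c12ccccc1[cH:1][c:7]([nH]2)[C:6](=[O:5])[NH:4][c:2]1c(n(c2c(c1OS(=O)(c1ccc(cc1)C)=O)cccc2)C)=O`

What happens here is a turn around the carbon-nitrogen bond in an N-aryl amide. On the acyl side, C6 carries O5 and the indole carbon C7, while on the nitrogen side, N4 carries H4 and the ring carbon C2. The ring neighbours of C2 are the lactam carbonyl and a carbon bearing a toluenesulfonate ester. The neural network potential OrbMol v2 supplied both geometries and energies. The turn swaps the positions of C2 and H4 about the axis, while O5 and the indole stay with C6.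

A blind forecast, given the kind of step, the drawing and a short note on the start but no number, took the start for the usual extended secondary amide, with H4 pointing away from the oxygen. The forecaster reasoned that the turn broke the overlap between the nitrogen lone pair and the carbonyl, and placed the two amide planes roughly perpendicular at the top. The quinolinone, flanked by the bulky sulfonate ester and the lactam carbonyl, was judged to sit strongly twisted from the amide plane and to draw little of the lone pair, although its electron-poor character was thought to weaken donation somewhat. The indole on C6 was taken to donate into the carbonyl in competition with the nitrogen, and that donation was expected largely to survive the rotation, which put the barrier slightly below that of a simple secondary amide, with the lost weak contact between H4 and the lactam oxygen adding only a little. The end form was thought to pay in steric strain and an unfavourable dipole arrangement for setting the crowded ring beside the indole, while face-to-face ring contact and a possible contact from the indole hydrogen to a lactam or sulfonyl oxygen recovered part of that cost. At the top, the axis was pictured as stretched toward a single bond.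

The calculation gives the geometry of the path as follows. The side of O5 is held by C2 before the turn and by H4 after the turn. C6-N4 passes from 1.37 Å through 1.44 Å at the saddle to 1.37 Å. On the axis at the saddle point the forecaster gave 1.43 Å, which is 0.01 Å too short. At the transition state the torsion angle O5-C6-N4-C2 comes to -112°; it is about -5° before the turn and about -170° after the turn. The dihedral angle O5-C6-N4-H4 runs from about -155° before the turn to 126° at the saddle point and to about 20° after the turn. At the saddle point C2 and H4 straddle the carbonyl plane and lean away from O5. The total of the bond angles around N4 goes from 354° before the turn to about 335° at the transition state and to 359° after the turn. C6-O5 runs from 1.22 Å through 1.20 Å at the transition state to 1.22 Å. The departure from flat about C6-C7 moves from about 5° before the turn to about 5° at the saddle point and to about 25° after the turn.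

The energies complete the account. Gas-phase electronic energy is meant, counted from the first minimum, save where noted. The turn requires a climb of 16.6 kcal/mol in electronic energy to the saddle point. A single initial conformer underlies the barrier. With thermal terms included, this step has a barrier of 16.3 kcal/mol in free energy (298 K, one atmosphere, Grimme's treatment of low modes). The guess for the barrier in electronic energy, 16.0 kcal/mol, ended up 0.6 kcal/mol too low. Only one of the two ways over the top was calculated. The second minimum sits 6.2 kcal/mol above the first in electronic energy. The profile also contains a barrier of 10.4 kcal/mol in electronic energy for the way back. In free energy at 298 K the end lies at 5.5 kcal/mol against the start. The forecast of 4.0 kcal/mol for end minus start in electronic energy ended up 2.2 kcal/mol too low. OrbMol v2 approximates ωB97M-V in def2-TZVPD.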